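Groups first, as drawn in `C=[C:9](C[C:4](N)=[C:6](N)N)[CH:8]=O>>C=[C:9]1C[C@@:4]1(N)[C:6](N)(N)[CH:8]=O`. On the left, C9 carries three things: the terminal methylene, the formyl carbon C8, and a methylene link that runs over to C4. C4 bears one amino group and is joined by a double bond to C6, and C6 bears two amino groups. On the right, a three-membered ring stands, made of C4, C9 and the carbon that linked them, with the terminal methylene still on C9. C6 now carries the formyl group along with its two amino groups.

Reading the two sides against each other: C6-C8 forms, C4-C9 forms and closes the ring, C9-C8 breaks, and C6-C4 drops to a single bond. These four bonds run round C4, C6, C8 and C9. At the transition state the reacting atoms form a ring of four atoms.

From the structures one would expect the three amino groups to make the double bond between C4 and C6 a strong electron donor. The forecaster reasoned that C4 would push electron density onto C9 as the opening event. It pictured a developing enolate on the formyl fragment (mistakenly, since an enolate comes from attack at an enal's β carbon, and C9 is the α carbon) and a developing iminium on C6, and on that picture it expected these two charges to cancel through C8 bonding to C6. The forecaster thought that a carbonyl carbon moving between two carbons should go by addition first. The new bond to C6 should be substantially made while the old bond to C9 would still be long. So C6-C8 was expected to change earlier than C9-C8. The forecaster expected the path to run in two stages with a single saddle point: ring closure, then formyl migration. The forecaster reasoned that the step would run uphill to a product without the enal's conjugation, so the transition state should be late, with the formyl group largely attached to C6 by then. The forecaster judged that making a three-membered ring while breaking a carbon-carbon bond to a carbonyl would be costly, and that the donor groups could not make it cheap.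

Now the calculation. For everything below: the level is B3LYP-D3(BJ)/def2-SVP in the gas phase and the energies are given in electronic energy, unless something else is named; a barrier is counted from the minimum at the reactant end of the path. The bond orders are of Wiberg's kind, in the IAO basis and the charges are IAO charges.

Of the three bonds to watch, C9-C8 stands in the reactant as drawn, while C6-C8 and C4-C9 are absent there. So the thing to look at is how the two new contacts stand against the old bond. At 1% of the stretch of the path in which the bonds change the electronic energy at B3LYP-D3(BJ)/def2-SVP in the gas phase is 13.6 kcal/mol above the minimum at the reactant end of the path, with C6-C8 at 2.45 Å (bond order 0.10), C4-C9 at 2.30 Å (0.02), C9-C8 at 1.51 Å (0.98).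

Where is the saddle point? The transition state comes at 73% of the stretch of the path in which the bonds change. The climb to it comes out as a barrier of 54.2 kcal/mol in electronic energy above the minimum at the reactant end of the path at B3LYP-D3(BJ)/def2-SVP in the gas phase. Beside it stands a barrier of 55.1 kcal/mol in electronic energy above the minimum at the reactant end of the path at ωB97M-V/def2-TZVP//B3LYP-D3(BJ)/def2-SVP in the gas phase. On the height of the climb, the blind forecast of 40.0 kcal/mol for the barrier in electronic energy above the minimum at the reactant end of the path at B3LYP-D3(BJ)/def2-SVP in the gas phase came out 14.2 kcal/mol too low.

Which of the changing bonds stands where at that point? At the transition state, C6-C8 is further along than C4-C9. At the transition state, C9-C8 is less advanced than C6-C8. The blind forecast that the transition state would be late holds: judged by how far the bond changes have come, the transition state is late.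

Do the bonds change together or one after the other? C6-C8 reaches half of its change at 35% of the stretch of the path in which the bonds change. Along the path C6-C8 changes before C4-C9. So the forecast that ring closure between C4 and C9 would come first does not hold. The blind forecast that C6-C8 would change before C9-C8 along the path holds: along the path C6-C8 changes before C9-C8. On the overall shape of the path, the forecast that the path would run in two stages does not hold: the path runs in one stage.

Next to look at: the same three bonds on the product side of the saddle point. At 75% of the stretch of the path in which the bonds change the electronic energy at B3LYP-D3(BJ)/def2-SVP in the gas phase is 54.0 kcal/mol above the minimum at the reactant end of the path, with C6-C8 at 1.57 Å (bond order 0.87), C4-C9 at 1.84 Å (0.47), C9-C8 at 2.10 Å (0.34). At 75% of that stretch the path is not yet at its end: the energy there lies 27.1 kcal/mol above the minimum at the product end of the path. The step has a reaction energy in electronic energy between the minima at the two ends of the path at B3LYP-D3(BJ)/def2-SVP in the gas phase that comes to 26.9 kcal/mol.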